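`C[C@H:9]1[CH:2]=[C:8](F)[CH2:4][S:7]1(=O)=O`

Put a 4-bromophenyl group on C8 where a fluoro group stood: what does that one change do to the barrier for losing sulfur dioxide, and what does it do to the transition state?

Begin with the two reactants, `C[C@H:9]1[CH:2]=[C:8](F)[CH2:4][S:7]1(=O)=O` for the fluoro member and `C[C@H:9]1[CH:2]=[C:8](c2ccc(Br)cc2)[CH2:4][S:7]1(=O)=O` for the 4-bromophenyl member. Each is a five-membered ring carrying a methyl group. In both, S7 carries two oxygens and is bonded to C9 and C4. Which bonds have to change? Take the 4-bromophenyl member, `C[C@H:9]1[CH:2]=[C:8](c2ccc(Br)cc2)[CH2:4][S:7]1(=O)=O>>C/[CH:9]=[CH:2]\[C:8](c1ccc(Br)cc1)=[CH2:4].O=[S:7]=O`; the fluoro member has the same labels and the same changes. C9-S7 breaks and C4-S7 breaks, and S7 leaves with its two oxygens. C9-C2 rises to a double bond, C8-C4 rises to a double bond, and C2-C8 drops to a single bond.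

Now, where does the varied group sit? It stands on C8, an atom that keeps its three neighbours and loses no bond to sulfur. C8 is joined directly to C4, one of the two carbons that part from S7. The other, C9, lies two bonds from C8, through C2. That leaves three questions for you. Does the barrier move? Does C4-S7, next to the varied group, look different at the transition state? And what of C9-S7, further off?

The barrier comes first, and with it the convention for every energy here: barriers are counted from the reactant at its lowest located minimum; unless something else is named they are given in electronic energy, in the gas phase, at ωB97M-V/def2-TZVP//B3LYP-D3(BJ)/def2-SVP. What does the swap do? From the fluoro member to the 4-bromophenyl member the barrier in electronic energy above the reactant at its lowest located minimum at ωB97M-V/def2-TZVP//B3LYP-D3(BJ)/def2-SVP in the gas phase goes up by 1.9 kcal/mol, from 36.2 kcal/mol to 38.1 kcal/mol.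

Now go to the transition states and hold both carbon-sulfur distances in view, one member at a time. In the fluoro member, C9-S7 at the transition state of the fluoro member, 2.43 Å, is longer than C4-S7, 2.24 Å. Turn to the other member: C4-S7 at the transition state of the 4-bromophenyl member, 2.24 Å, is shorter than C9-S7, 2.45 Å. Distances are one measure of progress and bond orders are another, and by bond order is meant the Wiberg bond order in the IAO basis, at B3LYP-D3(BJ)/def2-SVP. What do you see when you set the two members side by side? The two members are about the same in the C9-S7 distance, the C4-S7 distance, the share of its change in bond order that C9-S7 has made and the share of its change in bond order that C4-S7 has made, all at the transition state. And where on the path does this point lie? The transition state is central in both members.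

Where does the step end? Sulfur dioxide departs and leaves a diene, `C=C(F)/C=C\C` from the fluoro member and `C=C(/C=C\C)c1ccc(Br)cc1` from the 4-bromophenyl member. How do the two ends compare? The reaction energy in electronic energy between the separate, relaxed molecules of the two sides at ωB97M-V/def2-TZVP//B3LYP-D3(BJ)/def2-SVP in the gas phase for the 4-bromophenyl member, 20.4 kcal/mol, is higher than that for the fluoro member, 15.7 kcal/mol.

Last, return to the barrier, with the energies taken from the geometry optimisation itself: the barrier in electronic energy above the reactant at its lowest located minimum at B3LYP-D3(BJ)/def2-SVP in the gas phase for the fluoro member, 21.6 kcal/mol, is lower than that for the 4-bromophenyl member, 24.1 kcal/mol.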